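Let us put the step on the board and read it slowly: `c1(ccccc1CNC(c1n(C)[c:8]([Cl:1])c2CCCc12)=O)OCC(C)C.c1cn[n-:3]c1>>O(c1ccccc1CNC(c1n([c:8](c2CCCc12)-[n:3]1cccn1)C)=O)CC(C)C.[Cl-:1]`.

On seeing these structures, the forecaster thought that C8 would be a poor electrophile. The forecaster reasoned that the ring would be electron rich and would hold extra negative charge poorly. Only the carboxamide group should help, by taking up some charge through conjugation.

What happens here is an attack by an anionic nucleophile at an aromatic carbon that carries a halogen.

We can read the drawing together. The substrate has a five-membered ring with a methylated nitrogen, and C8 bears Cl1 and stands next to that nitrogen. The carboxamide group sits on the other carbon next to the nitrogen. The pyrazolide brings N3, C8-N3 forms, and C8-Cl1 breaks in the same step.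

The forecaster judged a stable addition intermediate unlikely, and it expected a single concerted displacement. The forecaster judged the pyrazolide a delocalised, fairly weak nucleophile. The forecaster assumed that ion-dipole attraction would offset part of the electronic cost of the transition state. The forecaster argued that joining two species into one should add a further cost in entropy on the free energy scale. The forecaster concluded that those two costs would set the barrier.

For the geometry, the forecaster reasoned that a ring resisting charge would need the chloride to depart substantially as the new bond formed. It expected C8-Cl1 to be clearly stretched beyond its normal length, and it expected C8-N3 to be moderately longer than a finished bond.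

Now we put the forecast aside and turn to the calculation.

The origin of energies and structures is OrbMol v2, a neural network potential.

The scale is gas-phase free energy (298 K and 1 atm, Grimme's treatment of low modes), from the isolated molecules, save where noted.

How high is the saddle point? The computation finds a barrier of 16.7 kcal/mol. The barrier is that of one starting conformer.

The blind forecast of 24.0 kcal/mol for the barrier ended up 7.3 kcal/mol too high.

Across the whole step we have a -27.0 kcal/mol reaction energy between the isolated, relaxed molecules of the two sides.

Next we look at the bonds themselves. GFN2-xTB supplied the Wiberg bond orders and the charges.

The saddle point has a bond order of 0.44 for C8-N3 at the transition state and a bond order of 0.87 for C8-Cl1.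

Now the lengths, one bond at a time. For the bond to nitrogen, the product has C8-N3 at 1.40 Å at the product end. The saddle point shows C8-N3 measuring 1.88 Å in the transition state.

The guess of 1.85 Å for C8-N3 lay 0.03 Å too short.

For the bond to chlorine, the reactant has a C8-Cl1 length of 1.72 Å at the path's reactant end. At the transition state we see C8-Cl1 measuring 1.80 Å in the transition state.

The forecast of 2.20 Å for C8-Cl1 was 0.40 Å too long. The potential stands in for ωB97M-V with def2-TZVPD. The energy of the saddle point was lowered by three tenths of a kcal/mol, to agree with DFT on like steps.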